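Notes to self on one step: `c1(C)nc(n2c1cc[c:6]([Cl:3])n2)CCCCCOC(=O)C.c1cccc[c:8]1[O-:9]>>Cc1nc(CCCCCOC(C)=O)n2n[c:6]([O:9][c:8]3ccccc3)ccc12.[Cl-:3]`.

Looking at these structures, the forecaster judged C6 the most electrophilic position of the six-membered ring. It reasoned that the neighbouring ring nitrogen could take up the negative charge pushed into the ring during attack.

The change drawn is an attack of an anion at an aromatic carbon that bears a halogen.

As drawn, the substrate is a fused bicycle of a five-membered and a six-membered ring, and it carries a five-carbon chain capped by an ester group. Cl3 is bonded to C6, and the phenoxide has its formal negative charge on O9. In the product, O9 is bonded to C6 and chloride stands alone.

The forecaster thought the fused five-membered ring rather electron rich, so ring activation should be moderate. It argued that the bridgehead nitrogen would donate into the system, and that the methyl group and the alkyl chain would add slightly to this. The forecaster judged phenoxide a delocalised and fairly soft oxygen anion that would be no very strong nucleophile. It reasoned that ion-dipole and ring-hydrogen contacts would stabilise the two partners before attack, and that part of this stabilisation would have to be given up at the saddle point. The forecaster concluded that these points would set the barrier. With chloride as the leaving group, it expected no deep addition intermediate. It pictured a single transition state with both partners bonded to C6 at once. There C6-O9 should be well formed but long, and C6-Cl3 should be moderately stretched beyond its normal length.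

Behind both geometries and energies stands a neural network potential named OrbMol v2.

Barriers start from the complex of both partners, in gas-phase electronic energy, unless said otherwise.

Overall this step has a reaction energy that comes to -26.2 kcal/mol between the minima at either end, where the products remain together as one complex.

For the attack itself, the computation gives a barrier that comes to 9.6 kcal/mol, and the blind guess of 16.0 kcal/mol for the barrier turned out 6.4 kcal/mol too high. The path began from one starting conformer.

Now the geometry, with one convention noted: charges and Wiberg bond orders were computed with GFN2-xTB.

The calculation pairs C6-O9 with a bond order of 0.58 in the transition structure with C6-Cl3 with a bond order of 0.86.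

The phenoxide's own carbon-oxygen link appears as C8-O9 with a bond order of 1.13.

The optimised product has C6-O9 of length 1.35 Å at the path's product end.

Turning to the saddle point, the structure has C6-O9 measuring 1.69 Å at the saddle, and the forecast of 1.85 Å for C6-O9 turned out 0.16 Å too long.

On the carbon-chlorine side, the reactant has C6-Cl3 at 1.73 Å at the path's start.

The saddle point structure shows a C6-Cl3 length of 1.81 Å at the saddle point; the guess of 2.10 Å for C6-Cl3 ended up 0.29 Å too long. The potential stands in for ωB97M-V/def2-TZVPD. The energy of the saddle point was lowered by three tenths of a kcal/mol, a shift fitted to DFT on steps of this kind.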